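Trust only the drawing, to begin with: `Fc1c(F)c(F)c([N:1]=[N+:2]=[N-:9])c(F)c1F.O=C(C(F)(F)F)[CH:7]=[CH2:8]>>O=C(C(F)(F)F)[C@@H:7]1[N:9]=[N:2][N:1](c2c(F)c(F)c(F)c(F)c2F)[CH2:8]1`.

The step drawn here, read from left to right, is a 1,3-dipolar cycloaddition of an azide to an alkene.

Now the atoms, one at a time. In the azide, N1 carries the pentafluorophenyl ring, N2 is the middle nitrogen, and N9 is the terminal one, bonded to N2 alone. In the alkene, C7 carries a carbonyl group, whose carbon in turn carries a trifluoromethyl group, and C8 is a methylene end with nothing on it but two hydrogens.

The product side settles the connections. N1-C8 is a new bond and N9-C7 is a new bond, so two bonds form, and C7, C8, N1, N2 and N9 close a ring of five atoms. C8-C7 drops to a single bond, and so does N1-N2. The formal charges on N2 and N9 are gone from the product as drawn, while the carbonyl group stays on C7 and the pentafluorophenyl ring stays on N1.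

The path between the two ends is what needs checking. Along the path the bonds change in one stage. Terms come before numbers. Unless something else is named, barriers are counted from the complex of the two partners and given in electronic energy, in the gas phase, at B3LYP-D3(BJ)/def2-SVP. Bond orders are Wiberg bond orders in the IAO basis.

How far apart are N1 and C8, and how far apart are N9 and C7? Once 2% of the stretch of the path in which the bonds change lies behind, the electronic energy at B3LYP-D3(BJ)/def2-SVP in the gas phase has come to 7.0 kcal/mol above the complex of the two partners; N1-C8 measures 2.47 Å (bond order 0.08), N9-C7 measures 2.75 Å (0.04).

Keep N1, C8, N9 and C7 in view. Where does the transition state lie? The transition state lies at 47% of the stretch of the path in which the bonds change. How far have N1-C8 and N9-C7 come at that point? The two forming bonds have made 37% of their change in bond order at the transition state, on average: by that measure (under 40% early, over 60% late) it is early; where it lies on the way, in per cent of the stretch, is another measure. And how high does that point stand? The calculation gives a barrier of 15.8 kcal/mol in electronic energy above the complex of the two partners at B3LYP-D3(BJ)/def2-SVP in the gas phase. Beside it stands a barrier of 19.3 kcal/mol in electronic energy above the complex of the two partners at ωB97M-V/def2-TZVP//B3LYP-D3(BJ)/def2-SVP in the gas phase.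

At the transition state the calculation has C7, C8, N1, N2 and N9 in a ring of five atoms, with the carbonyl group on C7 s-cis: its oxygen lies on the same side of its bond to C7 as the double bond C8-C7.

What do N1-C8 and N9-C7 look like a step further along? Once 51% of the stretch of the path in which the bonds change lies behind, the electronic energy at B3LYP-D3(BJ)/def2-SVP in the gas phase has come to 15.7 kcal/mol above the complex of the two partners; N1-C8 measures 1.97 Å (bond order 0.46), N9-C7 measures 2.21 Å (0.34).

At 51% of that stretch the path is not yet at its end: the energy there lies 30.4 kcal/mol above the minimum at the product end of the path. The step as a whole has a -14.7 kcal/mol reaction energy in electronic energy between the minima at the two ends of the path at B3LYP-D3(BJ)/def2-SVP in the gas phase.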